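Here is the molecule: `COc1cc(C(=O)c2c[n:6][n:1](-[c:8]3[c:3]([CH3:4])cc(C)c[cH:9]3)[c:2]2[NH2:7])cc(OC)c1OC`. Start at the far end, at the benzene ring with three methoxy groups on adjacent carbons. Opposite the middle methoxy group, that ring holds a ketone carbonyl, and the carbonyl carbon leads into a five-membered ring with two adjacent nitrogens, N6 and N1, attaching at the carbon next to C2. From N1 a single bond, N1-C8, reaches the second benzene ring, which carries a methyl group on its far side, on a carbon between two ring carbons that bear only hydrogen. N1-C8 is the moving part.

What happens here is the passage of two linked aromatic rings through a common plane. Around N1-C8, C3 bears a methyl group, C9 bears a hydrogen, C2 bears an amino group and N6 is bare. Behind structures and energies stands OrbMol v2, a neural network potential. Going through the plane brings C2 past C9 and N6 past C3. Only this passage was computed, not the one that brings C2 past C3.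

The forecaster, working from the drawing alone, judged this the gentler of the two passages through the plane, reasoning that the two bulky groups stayed on opposite edges of the molecule. The five-membered ring splayed its substituents outward, and that was thought to ease contacts compared with a biaryl built from two six-membered rings. At the nitrogen edge the methyl was taken to meet little real bulk, only a lone pair and a mild repulsion that a small in-plane bend could relieve. The main cost was placed at the other edge, where the amino group pressed on the hydrogen at C9, although the amino group could pyramidalise, tilt H7 away and let the ring bonds fan open. For the starting shape the forecaster pictured strongly twisted rings, held off coplanarity by the methyl and amino groups together, with perhaps a weak lean of the amino hydrogen toward the pi face of the aryl ring that flattening then gave up. Conjugation regained at the flat point was counted against part of the strain. The barrier was accordingly called moderate.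

Now for the calculation, starting with the energy. The scale is gas-phase electronic energy, from the starting minimum. Along the path the molecule makes a climb of 11.0 kcal/mol to the saddle point. The barrier rests on a single starting conformer. Set that beside the forecast: the guess of 5.0 kcal/mol for the barrier was 6.0 kcal/mol too low.

Next comes the shape, best traced with the drawing open. Before the turn the twist about N1-C8 is about 60°, at the transition state 10°, after the turn about 75°. For the twist at the start the forecast stood at 65°, about 5° too wide. The torsion C2-N1-C8-C3 measures 169° in the transition structure.

Now look at the two edges of the ring pair. On the edge where C2 faces C9, the closest contact at the saddle point is H7···H9 at 1.75 Å. At the saddle point, where N6 meets C3, N6···H4 is down to 2.48 Å. At the transition state N1-C8 stands at 1.43 Å; it is 1.42 Å before the turn and 1.42 Å after the turn. The angle N1-C8-C9 is 119° at all three points.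

Last, compare the two ends of the path. The end minus the start is 0.2 kcal/mol, too little to call one the lower. Keep in mind where all these values come from. The potential imitates ωB97M-V in def2-TZVPD.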